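Start with what the forecaster had on the desk, and what it lacked. You get the same view now: the structures, the bonds that change, the level, the medium and the question. You get no number from the calculation, and neither did it. Here is the reaction: `C[SiH:8](C)[C:7](c1ccncc1)=[O:3]>>C[SiH:8](C)[O:3][C:7]c1ccncc1`. The step drawn here, read from left to right, is a 1,2-shift of silicon from carbon to oxygen in an acylsilane.

What can you read off the drawing? On the left, C7 is joined to O3 by a double bond, and it also carries Si8 and a pyridine ring, attached opposite the ring nitrogen. Si8 bears two methyl groups and one hydrogen. On the right, Si8 is bonded to O3, and C7 keeps only two neighbours, O3 and the ring. So, as drawn, Si8-O3 forms and Si8-C7 breaks in the same step, while C7-O3 drops to a single bond.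

Cover the numbers and try this with me. What would you make of that bare C7? The forecaster reasoned that C7 would end as a carbene carbon, a high-energy species. It pictured a singlet carbene, with the oxygen lone pair donating into an empty orbital on C7. The forecaster argued that the new silicon-oxygen bond would pay back only part of the cost. It concluded that the step should be distinctly endergonic.

How would that shape the transition state? The forecaster concluded that it should be late and should look like the product. It expected Si8-C7 to be substantially stretched by then. It expected Si8-O3 to be well on the way to its final length. The forecaster inferred both distances from the length each bond would have in its finished molecule.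

And the height of the barrier? The forecaster pictured the pyridine ring as electron-poor beside a plain phenyl ring. It expected that ring to accept some density from the carbene and also to make C7 somewhat more electrophilic. The forecaster concluded that the barrier should stay close to that of a simple aryl compound of this class. It judged that shifts of this kind should run on moderate heating. It reasoned that this ease and the endergonic end point should fix the number.

Now open the calculation. It locates a saddle point with a single imaginary frequency of 174i cm-1. Energies are given in free energy (harmonic, 1 atm) at ωB97M-V/def2-TZVP//B3LYP-D3(BJ)/def2-SVP in the gas phase, unless something else is named, and a barrier is counted from the reactant at its lowest located minimum. How high does the far end of the step lie? Here the calculation gives a 23.7 kcal/mol reaction energy in free energy (harmonic, 1 atm) between the separate, relaxed molecules of the two sides at ωB97M-V/def2-TZVP//B3LYP-D3(BJ)/def2-SVP in the gas phase.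

Does a surrounding medium move the climb? Going from the gas phase to a conductor-like polarizable continuum model of acetonitrile at B3LYP-D3(BJ)/def2-SVP, in electronic energy, raises the barrier, counted from the reactant at its lowest located minimum, by 1.4 kcal/mol. Going from the gas phase to a conductor-like polarizable continuum model of toluene at B3LYP-D3(BJ)/def2-SVP, in electronic energy, moves the barrier, counted from the reactant at its lowest located minimum, by 0.8 kcal/mol, which counts as about the same.

Now the climb itself. On the geometries optimised at B3LYP-D3(BJ)/def2-SVP, the saddle point's and those of the minima on both sides, the barrier in free energy (harmonic, 1 atm) above the reactant at its lowest located minimum in the gas phase comes to 37.0 kcal/mol at B3LYP-D3(BJ)/def2-SVP, 33.5 kcal/mol at B3LYP-D3(BJ)/def2-TZVP, 32.5 kcal/mol at M06-2X/6-31G(d), 30.4 kcal/mol at M06-2X/def2-TZVP and 30.1 kcal/mol at ωB97M-V/def2-TZVP. The blind forecast of 31.0 kcal/mol for the barrier in free energy (harmonic, 1 atm) above the reactant at its lowest located minimum at ωB97M-V/def2-TZVP//B3LYP-D3(BJ)/def2-SVP in the gas phase came out 0.9 kcal/mol too high, which counts as a hit.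

Turn to the geometry, and take the breaking bond. The reactant has an Si8-C7 distance of 1.95 Å at the reactant end of the path. The optimised transition state has an Si8-C7 distance of 2.06 Å at the transition state. The forecast of 2.25 Å for Si8-C7 came out 0.19 Å too long.

Next comes the forming bond. The same structure has an Si8-O3 distance of 1.86 Å. The forecast of 1.90 Å for Si8-O3 came out 0.04 Å too long, which counts as a hit. The product has an Si8-O3 distance of 1.74 Å at the product end of the path.

Where does the charge go? By bond order is meant the Wiberg bond order in the IAO basis, by charge the IAO charge, at B3LYP-D3(BJ)/def2-SVP. The reactant has 0.88 e on Si8 at the reactant end of the path, and the transition state has 1.10 e on Si8 at the transition state. For the carbon the same two points give 0.12 e on C7 at the reactant end of the path and 0.03 e on C7 at the transition state. For the oxygen they give -0.39 e on O3 at the reactant end of the path and -0.46 e on O3 at the transition state.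

How far have the bonds travelled? The transition state has an Si8-O3 bond order of 0.41, an Si8-C7 bond order of 0.48 and a C7-O3 bond order of 1.57. Si8-O3 has covered 59% of the way to its product bond order, and Si8-C7 has covered 45% of the way to its product bond order. The two forming and breaking bonds have made 52% of their change in bond order on average, and the calculation adds a synchronicity of 0.86 at the transition state.

What does the motion across the saddle look like? Si8-O3 makes up 44% of the stretching of the two forming and breaking bonds in the imaginary mode, and Si8-C7 makes up 56% of the stretching of the two forming and breaking bonds in the imaginary mode. Along the path the bonds change in one stage.

So where on that path does the saddle point stand? The blind forecast that the transition state would be late does not hold: the saddle point is central.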